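The propanoyl member is `CCC(=O)C(C)(C)[c:4]1[n:1][s:2][c:9](=O)[o:7]1` and the trifluoromethyl member is `CC(C)(C(F)(F)F)[c:4]1[n:1][s:2][c:9](=O)[o:7]1`. Each holds a five-membered ring of C4, N1, S2, C9 and O7, with a carbonyl oxygen on C9. On C4 sits a quaternary carbon with two methyl groups. The third group on that carbon is the one change: a propanoyl group in one member, a trifluoromethyl group in the other.

What does the step do to the ring? As drawn in `CCC(=O)C(C)(C)[c:4]1[n:1][s:2][c:9](=O)[o:7]1>>CCC(=O)C(C)(C)[C:4]#[N+:1][S-:2].O=[C:9]=[O:7]`, C4-O7 breaks and S2-C9 breaks. Carbon dioxide leaves with C9 and O7, while C4, N1 and S2 remain on the chain. The trifluoromethyl member breaks the same two bonds.

Where does the changed group stand relative to these bonds? It is bound to the quaternary carbon and to no ring atom, and its first atom lies two bonds from C4.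

What should so distant a change do to the barrier? The forecaster reasoned that the saturated carbon would pass no conjugation to the ring, and that the group could act only inductively or through space. The forecaster expected the stronger inductive pull of the trifluoromethyl group to ease the fragmentation a little. It also expected the propanoyl group to give up a small polar interaction with the ring on the way to the transition state. The forecaster judged both tendencies weak, and it expected a marginally lower barrier for the trifluoromethyl member. The forecaster concluded that the two barriers would be the same.

Energies are given in electronic energy at ωB97M-V/def2-TZVP//B3LYP-D3(BJ)/def2-SVP in the gas phase, unless something else is named, and a barrier is counted from the reactant at its lowest located minimum. The blind forecast that the two barriers would come out about the same does not hold: the barrier in electronic energy above the reactant at its lowest located minimum at ωB97M-V/def2-TZVP//B3LYP-D3(BJ)/def2-SVP in the gas phase for the propanoyl member, 38.6 kcal/mol, is lower than that for the trifluoromethyl member, 41.2 kcal/mol. On the size of the gap, the blind forecast of 0.6 kcal/mol for the gap between the two barriers in electronic energy above the reactant at its lowest located minimum at ωB97M-V/def2-TZVP//B3LYP-D3(BJ)/def2-SVP in the gas phase came out 2.0 kcal/mol too small. In the calculation, the barrier in electronic energy above the reactant at its lowest located minimum at ωB97M-V/def2-TZVP//B3LYP-D3(BJ)/def2-SVP in the gas phase of the trifluoromethyl member lies 2.6 kcal/mol above that of the propanoyl member.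

What do the breaking bonds look like at each transition state? By bond order is meant the Wiberg bond order in the IAO basis, by charge the IAO charge, at B3LYP-D3(BJ)/def2-SVP. C4 carries the chain with the changed group. The bond to ask about is C4-O7, then S2-C9, then the charges on their atoms. For these bonds and atoms, the two members are about the same in the C4-O7 distance, the S2-C9 distance, the charge on C4, the charge on S2, the charge on C9 and the charge on O7, all at the transition state.

How do the two bonds stand within each member? Taking each member by itself, C4-O7 is further along than S2-C9 at the transition state of the propanoyl member, and at the transition state of the trifluoromethyl member, S2-C9 is less advanced than C4-O7.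

Where on the path does each transition state stand? The transition state is late in both members.

Where does the step end? For the finished step, the reaction energy in electronic energy between the separate, relaxed molecules of the two sides at ωB97M-V/def2-TZVP//B3LYP-D3(BJ)/def2-SVP in the gas phase for the propanoyl member, 22.1 kcal/mol, and that for the trifluoromethyl member, 22.8 kcal/mol, are about the same.

How far does the effect hang on the level? The barrier in electronic energy above the reactant at its lowest located minimum at B3LYP-D3(BJ)/def2-SVP in the gas phase for the trifluoromethyl member, 34.7 kcal/mol, is higher than that for the propanoyl member, 31.9 kcal/mol.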